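`CS(=O)(=O)[N:2]=[N+:4]=[N-:5].C1COC([C:1]#[CH:8])O1`

Student: What happens to the bonds when this azide meets this alkyne, and where on the way does the transition state lie?

Tutor: Two bonds have to be made, N2-C8 and N5-C1, in the reaction `CS(=O)(=O)[N:2]=[N+:4]=[N-:5].C1COC([C:1]#[CH:8])O1>>CS(=O)(=O)[n:2]1[n:4][n:5][c:1](C2OCCO2)[cH:8]1`. No bond is drawn as breaking. Let us read the atoms off the drawing one by one. The azide is a chain of three nitrogens, N2, N4 and N5. N2 carries the methylsulfonyl group, N4 bears the formal positive charge and N5 the formal negative charge. The alkyne has two carbons joined by the triple bond C8-C1. C8 carries a hydrogen, and C1 carries the ring with two oxygens. The atoms of that ring carry no labels in the reaction, and in the drawing its bonds stay as they are. N2 joins C8 and N5 joins C1, so the chain and the alkyne close a new ring through N2, N4, N5, C1 and C8. In the product the methylsulfonyl group stays on N2, the ring with two oxygens stays on C1, and C8 keeps its hydrogen.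

The step drawn here, read from left to right, is a 1,3-dipolar cycloaddition of an azide to an alkyne.

Before the numbers, the ground rules. The setting, unless another is named: electronic energy, B3LYP-D3(BJ)/def2-SVP, the gas phase, with a barrier measured from the complex of the two partners. The bond orders are of Wiberg's kind, in the IAO basis and the charges are IAO charges.

We walk the path from the reactant end. Where does the transition state lie? 29% of the stretch of the path in which the bonds change lies before the transition state. Look at the atoms N2 and C8, and N5 and C1, at that place. At 29% of the stretch of the path in which the bonds change, the electronic energy at B3LYP-D3(BJ)/def2-SVP in the gas phase is 24.8 kcal/mol above the complex of the two partners, with N2-C8 at 2.19 Å (bond order 0.28), N5-C1 at 2.17 Å (0.30). The climb to the transition state comes out as a barrier of 24.8 kcal/mol at B3LYP-D3(BJ)/def2-SVP in the gas phase, in electronic energy, above the complex of the two partners. Beside it stands a barrier of 26.1 kcal/mol at ωB97M-V/def2-TZVP//B3LYP-D3(BJ)/def2-SVP in the gas phase, in electronic energy, above the complex of the two partners.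

How far along are the two forming bonds at that saddle point? The two forming bonds have made 22% of their change in bond order at the transition state, on average: by that measure (under 40% early, over 60% late) it is early; where it lies on the way, in per cent of the stretch, is another measure. Which of N2-C8 and N5-C1 has come further there? At the transition state, N5-C1 and N2-C8 are about equally far along.

And over the whole stretch, do N2-C8 and N5-C1 change together or one after the other? Along the path N5-C1 and N2-C8 change together. For each bond by itself, N2-C8 has made half of its change by 54% of the stretch of the path in which the bonds change, and N5-C1 has made half of its change by 53% of that stretch. Along the path the bonds change in one stage.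

Now look once more at N2-C8 and N5-C1. At 97% of the stretch of the path in which the bonds change, the electronic energy at B3LYP-D3(BJ)/def2-SVP in the gas phase is 38.5 kcal/mol below the complex of the two partners, with N2-C8 at 1.43 Å (bond order 1.17), N5-C1 at 1.41 Å (1.23). At 97% of that stretch the path is not yet at its end: the energy there lies 20.3 kcal/mol above the minimum at the product end of the path. For the step, the calculation finds a reaction energy of -58.8 kcal/mol at B3LYP-D3(BJ)/def2-SVP in the gas phase, in electronic energy, between the minima at the two ends of the path.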